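Look at the two molecules as drawn before you think of any energy. In `CC(=O)[C:9]#[N+:1][O-:8]` the carbon C9 carries an acetyl group on one side and is tied to N1 on the other, and N1 bears the formal positive charge while O8 bears the negative one. In `CNC(=O)[CH:2]=[CH2:6]` the carbon C2 carries the methylamide carbonyl, and C6 is a plain methylene end. What has to happen? C9-C2 forms and O8-C6 forms, and the product `CNC(=O)[C@H:2]1[C:9](C(C)=O)=[N:1][O:8][CH2:6]1` holds a ring of five atoms.

How would you estimate the climb from the structures alone? The forecaster reasoned that both partners carry carbonyl groups that pull their orbitals down, so that the orbital match should be imperfect. It reasoned that this should push the barrier above that of an alkene with plenty of electron density. Against that, the forecaster judged the dipole to be reactive by nature and the terminal alkene to be open to attack. For the reaction energy, the forecaster argued that two pi bonds would be traded for two sigma bonds in a comfortable ring, so that much energy should be released. It thought that conjugation of the new double bond with the acetyl group would help further.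

Now you need a convention: the level is ωB97M-V/def2-TZVP//B3LYP-D3(BJ)/def2-SVP in the gas phase and the energies are given in electronic energy, unless something else is named; a barrier is counted from the separated molecules. For this saddle point the calculation finds a 10.0 kcal/mol barrier in electronic energy above the separated molecules at ωB97M-V/def2-TZVP//B3LYP-D3(BJ)/def2-SVP in the gas phase. On the height of the climb, the blind forecast of 12.0 kcal/mol for the barrier in electronic energy above the separated molecules at ωB97M-V/def2-TZVP//B3LYP-D3(BJ)/def2-SVP in the gas phase lies 2.0 kcal/mol over the calculated value and counts as a hit. The product side gives a -56.0 kcal/mol reaction energy in electronic energy between the separate, relaxed molecules of the two sides at ωB97M-V/def2-TZVP//B3LYP-D3(BJ)/def2-SVP in the gas phase. The blind forecast of -46.0 kcal/mol for the reaction energy in electronic energy between the separate, relaxed molecules of the two sides at ωB97M-V/def2-TZVP//B3LYP-D3(BJ)/def2-SVP in the gas phase lies 10.0 kcal/mol over the calculated value.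

From where else can you count? The two partners form a complex on the way in, and from that zero the same saddle point shows an 18.3 kcal/mol barrier in electronic energy above the complex of the two partners at ωB97M-V/def2-TZVP//B3LYP-D3(BJ)/def2-SVP in the gas phase. At the level of the geometry itself, counted from the complex of the two partners the barrier in electronic energy at B3LYP-D3(BJ)/def2-SVP in the gas phase is 10.3 kcal/mol higher than counted from the separated molecules. Keep basis-set superposition in mind: with a double-zeta basis, partners that sit close use each other's basis functions, so the complex and the saddle point both come out a few kcal/mol too low relative to the separated molecules.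

What do other levels make of the same geometries? Set side by side, with the saddle point and the minima on both sides kept as optimised at B3LYP-D3(BJ)/def2-SVP, the barrier in electronic energy above the separated molecules in the gas phase comes to 4.9 kcal/mol at B3LYP-D3(BJ)/def2-SVP, 8.5 kcal/mol at B3LYP-D3(BJ)/def2-TZVP, 5.2 kcal/mol at PBE0-D3(BJ)/def2-SVP, 10.4 kcal/mol at ωB97X-D/6-311+G(d,p) and 10.0 kcal/mol at ωB97M-V/def2-TZVP. Take the shifts one at a time: in electronic energy in the gas phase, the change from B3LYP-D3(BJ)/def2-SVP to B3LYP-D3(BJ)/def2-TZVP//B3LYP-D3(BJ)/def2-SVP raises the barrier, counted from the separated molecules, by 3.6 kcal/mol. With the other functional in the same basis, in electronic energy in the gas phase, the change from B3LYP-D3(BJ)/def2-SVP to PBE0-D3(BJ)/def2-SVP//B3LYP-D3(BJ)/def2-SVP moves the barrier, counted from the separated molecules, by 0.3 kcal/mol, which counts as about the same. And finally, in electronic energy in the gas phase, the change from B3LYP-D3(BJ)/def2-SVP to ωB97X-D/6-311+G(d,p)//B3LYP-D3(BJ)/def2-SVP raises the barrier, counted from the separated molecules, by 5.5 kcal/mol.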